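The forecaster had the structures, the bonds that change, the level, the medium and the question, and no number of the calculation. The step as drawn runs `CNC(=O)[C:6]([N:1](C)[CH2:7][CH:9]=[CH2:8])=[CH2:5]>>CNC(=O)/[C:6](=[N:1]/C)[CH2:5][CH2:8][CH:9]=[CH2:7]`. As drawn, from left to right, this step is a Claisen-type [3,3]-sigmatropic rearrangement of an allyl vinyl or allyl aryl ether, sulfide or amine.

The drawing can be read atom by atom. In the reactant, N1 carries a methyl group and an allyl chain that runs from C7 through C9 to C8, and N1 is also joined to C6. C6 bears the secondary amide group and a double bond to the methylene end C5. The new bond C5-C8 forms and N1-C7 breaks. In the drawn product, C6-N1 rises to a double bond and C7-C9 rises to a double bond, while C5-C6 drops to a single bond and C9-C8 drops to a single bond. The product is therefore an imine at C6, and the carbon chain from C5 through C8 and C9 ends at C7 in a terminal double bond. The amide group and the methyl group on N1 stay as drawn on both sides.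

The forecaster reasoned that the lone pair on N1 would conjugate with the C5-C6 double bond and on into the amide carbonyl, but that last part is mistaken: with N1 and the amide both on C6, the lone pair is only cross-conjugated with the carbonyl. In the forecaster's view the reactant would therefore be a push-pull enamine, though it is in fact captodative, with donor and acceptor on the same carbon. At the transition state nitrogen should acquire iminium character, and charge should build at the allyl end. Keeping to that push-pull view, the forecaster argued that the amide on C6 could accept density at C5 and that nitrogen would donate. That reorganisation should be well stabilised, and both partial bonds should stay long. The stabilisation should lower the barrier, but breaking the carbon-nitrogen bond should still exact its price. The forecaster guessed one figure for the barrier and one length each for C5-C8 and N1-C7. The forecaster concluded that the transition state would be central.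

Now to the calculation. At the saddle point the six atoms N1, C6, C5, C8, C9 and C7 form the ring of the reacting atoms, and they lie roughly as in the chair form of cyclohexane, not as in its boat form. What separates the two ends of the new bond at that point? The optimised structure has a C5-C8 distance of 2.20 Å at the transition state, and the finished bond stands at a C5-C8 distance of 1.55 Å at the product end of the path. The blind forecast of 2.25 Å for C5-C8 at the transition state was 0.05 Å too long, which counts as a hit.

The bond that breaks comes next. Its two values are an N1-C7 distance of 1.48 Å at the reactant end of the path and an N1-C7 distance of 1.99 Å at the transition state. The forecast of 1.95 Å for N1-C7 was 0.04 Å too short, which counts as a hit.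

How far have the bonds come at the saddle point? For that question, the bond orders are of Wiberg's kind, in the IAO basis and the charges are IAO charges, at B3LYP-D3(BJ)/def2-SVP. Along the path the bonds change in one stage. The two bonds that form and break carry a bond order of 0.39 for C5-C8 at the transition state and a bond order of 0.48 for N1-C7. Along the two three-atom arms of the ring, the same structure shows a bond order of 1.36 for C6-N1 and a bond order of 1.39 for C7-C9. The neighbouring bonds on those arms carry a bond order of 1.45 for C5-C6 and a bond order of 1.50 for C9-C8. In terms of progress, C5-C8 stands at 40% of its change in bond order, and N1-C7 stands at 50% of its change in bond order. The two forming and breaking bonds have made 45% of their change in bond order on average, with a synchronicity of 0.89 at the transition state. The blind forecast that the transition state would be central holds: the transition state is central.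

Energies come next. What follows is electronic energy at ωB97M-V/def2-TZVP on geometries from B3LYP-D3(BJ)/def2-SVP in the gas phase wherever nothing else is named, with each barrier counted from the minimum at the reactant end of the path. Over the whole step, the calculation places a -12.2 kcal/mol reaction energy in electronic energy between the minima at the two ends of the path at ωB97M-V/def2-TZVP//B3LYP-D3(BJ)/def2-SVP in the gas phase.

What does a surrounding medium do to the barrier? Going from the gas phase to the SMD (solvation model based on density) continuum model of toluene at B3LYP-D3(BJ)/def2-SVP, in electronic energy, moves the barrier, counted from the reactant at its lowest located minimum, by 0.7 kcal/mol, which counts as about the same. Going from the gas phase to the SMD (solvation model based on density) continuum model of acetonitrile at B3LYP-D3(BJ)/def2-SVP, in electronic energy, moves the barrier, counted from the reactant at its lowest located minimum, by 0.9 kcal/mol, which counts as about the same.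

How high is the climb to the saddle point itself? With the saddle point and the minima on both sides kept as optimised at B3LYP-D3(BJ)/def2-SVP, the barrier in electronic energy above the minimum at the reactant end of the path in the gas phase comes to 27.4 kcal/mol at B3LYP-D3(BJ)/def2-SVP, 25.3 kcal/mol at B3LYP-D3(BJ)/6-31G(d), 31.4 kcal/mol at M06-2X/def2-TZVP, 32.8 kcal/mol at ωB97X-D/6-311+G(d,p) and 32.1 kcal/mol at ωB97M-V/def2-TZVP. The blind forecast of 26.0 kcal/mol for the barrier in electronic energy above the minimum at the reactant end of the path at ωB97M-V/def2-TZVP//B3LYP-D3(BJ)/def2-SVP in the gas phase was 6.1 kcal/mol too low.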